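Notes on this ring opening, straight off the drawing: `O=[C:2]1[CH:1]=[C:6](C(F)(F)F)[C@@H:8]1c1ccoc1>>O=[C:2]=[CH:1]/[C:6](C(F)(F)F)=[CH:8]/c1ccoc1`. Around the reacting atoms: C2 carries the carbonyl oxygen, C1 carries one hydrogen, C6 carries the trifluoromethyl group, and C8 carries one hydrogen and a furan ring, attached through a ring carbon that has no bond to the furan oxygen. As drawn, from left to right, this step is an electrocyclic ring opening of a cyclobutenone to a vinylketene.

The reactant holds a four-membered carbocycle. Going round it: C2, C1, C6, C8, and back to C2. Its one carbon-carbon double bond lies between C1 and C6. C8 is the one saturated carbon of that ring and the one stereocentre of the molecule. The trifluoromethyl group and the furan ring stand on neighbouring ring atoms, C6 and C8, and the carbonyl carbon C2 is bonded directly to the furan-bearing C8.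

C2-C8 breaks, and no bond forms between atoms that were apart. The other changes are changes of order along the chain: C2-C1 rises to a double bond, C6-C8 rises to a double bond, and C1-C6 drops to a single bond. No bond inside the furan ring or the trifluoromethyl group changes.

The product is an open chain, with the furan as its one ring. C2 now bears its oxygen and C1, both by double bonds. C8 is no longer a stereocentre: it is an alkene carbon bearing hydrogen and the furan ring, drawn on the same side of the C6-C8 double bond as the trifluoromethyl group.

Geometries from B3LYP-D3(BJ)/def2-SVP; on them electronic energies in the gas phase, barriers from the minimum at the reactant end of the path. From M06-2X/def2-TZVP to ωB97M-V/def2-TZVP this step's barrier goes from 22.9 kcal/mol to 24.3 kcal/mol: by +1.4 kcal/mol. The 91 steps of its class computed alike show +0.9 kcal/mol in the median for that change, eight of ten between +0.6 kcal/mol and +1.5 kcal/mol: this step lies inside that span. In eight of ten or more of these steps the class's median, added to the barrier at M06-2X/def2-TZVP, gave the barrier at ωB97M-V/def2-TZVP to within 0.6 kcal/mol: on a next step of the class computed alike allow for that much. Held against this step: the sum, 23.8 kcal/mol, lies 0.5 kcal/mol from the barrier at ωB97M-V/def2-TZVP, 24.3 kcal/mol: inside the allowance.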